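`C=C(C)[N:2](O)[CH2:6][CH2:1]C`

Look first at the nitrogen, N2. It carries a hydroxyl group, an isopropenyl group and a propyl chain. C6 is the chain's carbon on nitrogen and holds H6, and next to it sits C1, a methylene carbon with a methyl group on it. Here is the step as drawn: `C=C(C)[N:2](O)[CH2:6][CH2:1]C>>[H]/[C-:6]=[N+:2](\O)C(=C)C.C[CH3:1]`.

What has to happen? Read the two sides against each other. The C6-H6 bond breaks, the new C1-H6 bond forms, and C6-C1 breaks, so the end of the chain departs as ethane. C6-N2 rises to a double bond. On the product side you see formal charges, minus on C6 and plus on N2. At the saddle point, three of the four named atoms form a ring, and a bond that changes lies outside it.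

The saddle point and the minima on both sides were optimised at B3LYP-D3(BJ)/def2-SVP, and every other level is a single point on those structures. So how high is the barrier at each level, and how far does the number differ from one level to the next? Energies are given in electronic energy at B3LYP-D3(BJ)/def2-SVP in the gas phase, unless something else is named, and a barrier is counted from the minimum at the reactant end of the path.

Begin with the level that found the structures: the step has a 74.7 kcal/mol barrier in electronic energy above the minimum at the reactant end of the path at B3LYP-D3(BJ)/def2-SVP in the gas phase. Keep the basis set and take the next level, and you get a 74.1 kcal/mol barrier in electronic energy above the minimum at the reactant end of the path at B3LYP/def2-SVP//B3LYP-D3(BJ)/def2-SVP in the gas phase. Now change functional and basis set at once: the calculation has an 81.5 kcal/mol barrier in electronic energy above the minimum at the reactant end of the path at M06-2X/def2-TZVP//B3LYP-D3(BJ)/def2-SVP in the gas phase. And the remaining level? There the step shows an 81.2 kcal/mol barrier in electronic energy above the minimum at the reactant end of the path at ωB97M-V/def2-TZVP//B3LYP-D3(BJ)/def2-SVP in the gas phase.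

Now look at the far end of the path. What separates products from reactant? The structures' own level yields a reaction energy of 48.8 kcal/mol in electronic energy between the minima at the two ends of the path at B3LYP-D3(BJ)/def2-SVP in the gas phase. Beside it stands a reaction energy of 47.8 kcal/mol in electronic energy between the minima at the two ends of the path at B3LYP/def2-SVP//B3LYP-D3(BJ)/def2-SVP in the gas phase. The third level brings a reaction energy of 50.0 kcal/mol in electronic energy between the minima at the two ends of the path at M06-2X/def2-TZVP//B3LYP-D3(BJ)/def2-SVP in the gas phase. The fourth brings a reaction energy of 48.6 kcal/mol in electronic energy between the minima at the two ends of the path at ωB97M-V/def2-TZVP//B3LYP-D3(BJ)/def2-SVP in the gas phase.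

How large are the shifts in the barrier, level by level? Take the dispersion term first: at B3LYP-D3(BJ)/def2-SVP, in electronic energy, the D3(BJ) dispersion term moves the barrier, counted from the minimum at the reactant end of the path, by 0.6 kcal/mol, which counts as about the same. For the third level, in electronic energy in the gas phase, the change from B3LYP-D3(BJ)/def2-SVP to M06-2X/def2-TZVP//B3LYP-D3(BJ)/def2-SVP raises the barrier, counted from the minimum at the reactant end of the path, by 6.8 kcal/mol. For the fourth, in electronic energy in the gas phase, the change from B3LYP-D3(BJ)/def2-SVP to ωB97M-V/def2-TZVP//B3LYP-D3(BJ)/def2-SVP raises the barrier, counted from the minimum at the reactant end of the path, by 6.6 kcal/mol.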